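At the reactant end of the path stand the alkyne `C#CC(C)(C)c1cccc(F)c1` and the sulfenic acid `CSO`. The whole step, with labels on the reacting atoms, is `CC(C)(c1cccc(F)c1)[C:2]#[CH:5].C[S:4][OH:9]>>CC(C)(c1cccc(F)c1)/[CH:2]=[CH:5]/[S@@:4](C)=[O:9]`. The product on the right is `C[S@@](=O)/C=C/C(C)(C)c1cccc(F)c1`.

In the alkyne, C2 and C5 are joined by the triple bond. C5 is the terminal carbon and carries its own hydrogen. C2 carries a quaternary carbon, which bears two methyl groups and a phenyl ring with one fluorine. These groups stand outside the bonds that change. In the acid, S4 carries a methyl group and is bonded to O9, and O9 carries H9. On the left, nothing joins the alkyne to the sulfur.

Now read the two sides against each other. On the right, the former H9 sits on C2 and S4 sits on C5, so two bonds form, C2-H9 and C5-S4, and O9-H9 breaks. C2-C5 is drawn as a triple bond on the left and as a double bond on the right. The sulfur-oxygen link is drawn single on the left and double on the right. The step drawn here, read from left to right, is a syn addition of a sulfenic acid to an alkyne over five centres, giving the vinyl sulfoxide.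

From here on, numbers enter. Unless the sentence names something else, read every energy as electronic energy at B3LYP-D3(BJ)/def2-SVP in the gas phase and every barrier as measured from the complex of the two partners. By bond order is meant the Wiberg bond order in the IAO basis, by charge the IAO charge.

On the way up, how far does H9 stand from C2 and from O9, and how far does S4 stand from C5? At 24% of the stretch of the path in which the bonds change, the electronic energy at B3LYP-D3(BJ)/def2-SVP in the gas phase is 13.1 kcal/mol above the complex of the two partners, with C2-H9 at 1.80 Å (bond order 0.11), C5-S4 at 2.60 Å (0.16), O9-H9 at 1.01 Å (0.75).

Where does the transition state lie? The transition state lies at 47% of the stretch of the path in which the bonds change.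

How high does the path stand at that place? The calculation finds an 18.1 kcal/mol barrier at B3LYP-D3(BJ)/def2-SVP in the gas phase, in electronic energy, above the complex of the two partners. Beside it stands a 21.5 kcal/mol barrier at ωB97M-V/def2-TZVP//B3LYP-D3(BJ)/def2-SVP in the gas phase, in electronic energy, above the complex of the two partners.

Is this transition state early, central or late in its bond orders? At the transition state the three forming and breaking bonds stand, on average, at 40% of their change in bond order; under 40% counts as early and over 60% as late, so it is central; the per cent of the stretch measures something else, the place on the way.

Each of the three bonds has its own course along the path, and H9 links two of them. The path has a single stage. Do O9-H9 and C2-H9 change together, or one after the other? Along the path O9-H9 and C2-H9 change together.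

Which of these two has come further at the transition state? O9-H9 and C2-H9 are about equally far along at the transition state.

And where on the path does each of the three bonds, C5-S4 included, reach the middle of its change? C2-H9 reaches half of its change at 50% of the stretch of the path in which the bonds change; C5-S4 reaches half of its change at 49% of that stretch; O9-H9 reaches half of its change at 49% of that stretch.

Further along the path, how far does H9 stand from O9, and how far does S4 stand from C5? At 97% of the stretch of the path in which the bonds change, the electronic energy at B3LYP-D3(BJ)/def2-SVP in the gas phase is 7.7 kcal/mol below the complex of the two partners, with C2-H9 at 1.10 Å (bond order 0.86), C5-S4 at 1.88 Å (0.83), O9-H9 at 1.87 Å (0.06). The path goes on beyond the point at 97% of that stretch: the energy there is still 9.0 kcal/mol above the minimum at the product end of the path. The calculation gives a reaction energy of -16.7 kcal/mol at B3LYP-D3(BJ)/def2-SVP in the gas phase, in electronic energy, between the minima at the two ends of the path. The def2-SVP basis is too small for the bonds of oxidised sulfur. On the same geometries the more reliable ωB97M-V/def2-TZVP gives this step a reaction energy of -24.5 kcal/mol.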